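Bonds to make, reading off `CC(=O)/[CH:6]=[N+:9](/C)[O-:2].COC(=O)[CH:3]=[CH2:1]>>COC(=O)[C@H:3]1[C@@H:6](C(C)=O)[N:9](C)[O:2][CH2:1]1`: C6-C3 and O2-C1. As drawn, from left to right, this step is a 1,3-dipolar cycloaddition of a nitrone to an alkene. The nitrone is `CC(=O)/[CH:6]=[N+:9](/C)[O-:2]`. Its carbon, C6, carries one hydrogen and an acetyl group and is double-bonded to N9. N9 carries a methyl group, the formal positive charge and O2, and O2 has the formal negative charge. Note to self: C6, N9 and O2 are the reacting stretch of the nitrone, with the acetyl group on the end carbon. The alkene is `COC(=O)[CH:3]=[CH2:1]`. C3 carries one hydrogen and the methyl ester group; C1 is the methylene end, with two hydrogens. The pairing as drawn: C6 bonds to C3, the carbon with the ester group, and O2 bonds to C1, the methylene end. C6-N9 drops to a single bond, and C3-C1 drops to a single bond. N9-O2 is drawn single on both sides of the arrow. The transition state is exo, and at that saddle point the reacting atoms form a ring of five atoms. What is new in `COC(=O)[C@H:3]1[C@@H:6](C(C)=O)[N:9](C)[O:2][CH2:1]1` is a saturated ring of five atoms, running C3, C6, N9, O2, C1 and back to C3, with the formal charges gone from N9 and O2. The acetyl group on C6 and the ester group on C3 now stand on neighbouring ring carbons, each of which keeps one hydrogen, and both carbons are drawn with defined stereochemistry. Geometries from B3LYP-D3(BJ)/def2-SVP; on them electronic energies in the gas phase, barriers from the separated molecules. This step's barrier reads 8.8 kcal/mol at M06-2X/def2-TZVP and 8.5 kcal/mol at ωB97M-V/def2-TZVP, a move by -0.3 kcal/mol. That move has a median of -0.7 kcal/mol in its class (299 steps computed alike) and runs from -1.3 kcal/mol to -0.2 kcal/mol in eight of ten: this step lies inside that span. The barrier at M06-2X/def2-TZVP with the class's median added came within 0.6 kcal/mol of the barrier at ωB97M-V/def2-TZVP in eight of ten or more of these steps: allow for as much on a next step of the class. For this step the sum is 8.1 kcal/mol and the barrier at ωB97M-V/def2-TZVP 8.5 kcal/mol: 0.4 kcal/mol apart, within the allowance.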